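`O=[C:9]=[CH:8]Cl.CC(C)(C)C[CH:1]=[O:7]`

Two new bonds have to be made here: C8-C1 forms and C9-O7 forms. And what gives way to make room for them? C8-C9 drops to a single bond, and C1-O7 drops to a single bond. Take the two molecules, `O=[C:9]=[CH:8]Cl` and `CC(C)(C)C[CH:1]=[O:7]`, and you can read the rest off the drawing. C8 carries the chlorine, C9 keeps its outer oxygen, and C1 carries the chain that ends in the tert-butyl group. Now trace the new connections yourself: C1 is joined to C8, C8 to C9, C9 to O7 and O7 back to C1, so a four-membered ring closes and you arrive at `CC(C)(C)C[C@@H]1OC(=O)[C@@H]1Cl`.

Where do the structures for this step come from? The saddle point and the minima on both sides were optimised at B3LYP-D3(BJ)/def2-SVP in the gas phase. Every other level you meet today is a single point on those structures. That leaves three questions open for you. How high is the barrier at the level of the geometry? What do the other levels give for this same saddle point? And how large is each shift?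

What follows is electronic energy at B3LYP-D3(BJ)/def2-SVP in the gas phase wherever nothing else is named, with each barrier counted from the separated molecules. The climb from the two molecules to the saddle point comes out as a barrier of 12.6 kcal/mol in electronic energy above the separated molecules at B3LYP-D3(BJ)/def2-SVP in the gas phase. Keep those structures and you find a barrier of 16.7 kcal/mol in electronic energy above the separated molecules at B3LYP/6-31G(d)//B3LYP-D3(BJ)/def2-SVP in the gas phase. The remaining level carries a barrier of 18.1 kcal/mol in electronic energy above the separated molecules at B3LYP/def2-SVP//B3LYP-D3(BJ)/def2-SVP in the gas phase.

What about the two ends of the step, the molecules on each side? Here you have a reaction energy of -38.7 kcal/mol in electronic energy between the separate, relaxed molecules of the two sides at B3LYP-D3(BJ)/def2-SVP in the gas phase. The next level gives a reaction energy of -33.7 kcal/mol in electronic energy between the separate, relaxed molecules of the two sides at B3LYP/6-31G(d)//B3LYP-D3(BJ)/def2-SVP in the gas phase. The remaining level gives a reaction energy of -33.3 kcal/mol in electronic energy between the separate, relaxed molecules of the two sides at B3LYP/def2-SVP//B3LYP-D3(BJ)/def2-SVP in the gas phase.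

So how large is the shift in the barrier when you leave the geometry's own level? Going from B3LYP-D3(BJ)/def2-SVP to B3LYP/6-31G(d)//B3LYP-D3(BJ)/def2-SVP, in electronic energy in the gas phase, raises the barrier, counted from the separated molecules, by 4.1 kcal/mol. And what does the dispersion term do to that barrier? At B3LYP-D3(BJ)/def2-SVP, in electronic energy, the D3(BJ) dispersion term lowers the barrier, counted from the separated molecules, by 5.5 kcal/mol.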